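`C/[N:8]=[N+:6](\C)[N-:1]C(=O)C(F)(F)F.C/[CH:4]=[CH:2]/CC#N>>C[N:8]1[N:6](C)[N:1](C(=O)C(F)(F)F)[C@H:4](C)[C@H:2]1CC#N`

`CC(=O)[N-:1]/[N+:6](C)=[N:8]/C.C/[CH:4]=[CH:2]/CC#N>>CC(=O)[N:1]1[N:6](C)[N:8](C)[C@H:2](CC#N)[C@H:4]1C`

One class holds both reactions shown: taken from left to right as drawn, either one is a 1,3-dipolar cycloaddition of an azimine to an alkene.

Both reactions start from the same alkene, with a methyl group on C4 and a cyanomethyl group on C2, and both have the same chain of three nitrogens in the other molecule on the left-hand side. In that chain N8 is joined to N6 by a double bond and carries a methyl group; N6, in the middle, carries a second methyl group and a formal positive charge; N1, at the other end, carries a formal negative charge and the group in which the two members differ. The right-hand side of each reaction is one molecule, a neutral five-membered ring of three nitrogens and two carbons. The ring has two bonds that the left-hand side lacks: N8-C2 forms and N1-C4 forms. N8-N6 drops to a single bond, C2-C4 drops to a single bond, and the formal charges on N6 and N1 are gone. The trifluoroacetyl member has a trifluoroacetyl group on N1, the acetyl member an acetyl group there. On both sides of each reaction that group is attached through its carbonyl carbon directly to N1, an atom that takes up a new bond. Within the group, the trifluoroacetyl member has three fluorines where the acetyl member has three hydrogens, all on the carbon next to the carbonyl carbon, two bonds from N1.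

Either member's reaction energy is a difference between the separate, relaxed molecules of the two sides: right-hand side less left-hand side; two reaction energies within 1.0 kcal/mol of each other are too close to call; otherwise the more negative one is named as the lower; neither kind of energy has structures of its own: structures and harmonic frequencies are those of B3LYP-D3(BJ)/def2-SVP; what is compared throughout is the reaction energy at B3LYP-D3(BJ)/def2-SVP in the gas phase; free energy is meant at 298.15 K, with each molecule as an ideal gas at 1 atm; both reactions join two molecules into one; the entropy lost with the free motion of two molecules enters only the free energy, with a plus sign.

The reaction energies in electronic energy are -45.8 kcal/mol (the trifluoroacetyl member) and -48.0 kcal/mol (the acetyl member): the acetyl member is lower in reaction energy by 2.2 kcal/mol.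

The trifluoroacetyl member's reaction energy in free energy amounts to -26.2 kcal/mol, the acetyl member's to -28.2 kcal/mol: the acetyl member is lower in reaction energy by 2.0 kcal/mol.

Run the acetyl member's reaction forwards and the trifluoroacetyl member's backwards, on paper: the energy of that exchange is the acetyl member's reaction energy less the trifluoroacetyl member's.

From electronic energy to free energy, +19.6 kcal/mol is the shift of the trifluoroacetyl member's reaction energy and +19.8 kcal/mol that of the acetyl member's; with its sign, the difference is -2.2 kcal/mol before and -2.0 kcal/mol after the change, 0.2 kcal/mol apart.

Within the class (289 counted pairs from 214 reactions), signs aside, the median is 19.2 kcal/mol for a reaction energy's shift and 0.6 kcal/mol for a difference's change, and 1.0 kcal/mol bounds the change in eight pairs out of ten; of 224 pairs with a lower member in electronic energy, that member is still the lower in free energy in 208, the other one in none, and the call is too close in 16; this pair is part of that count.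

If a further pair from the class is to be judged, no correction is applied: the difference in electronic energy is taken over in free energy, and eight times out of ten that misses by 1.0 kcal/mol or less; of the 224 ranked pairs the ranking survives in 208; single reaction energies are shifted at least twice as much, 19.2 kcal/mol against 0.6 kcal/mol in the median; what is measured is the change of the kind of energy, not the error of the harmonic treatment.

For this pair the rule is off by 0.2 kcal/mol, a miss within the 1.0 kcal/mol that covers eight pairs in ten; and the acetyl member keeps the lower reaction energy from electronic energy to free energy.

How often such an estimate holds was counted on some computed cases of the class; for further cases it may hold less often.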